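Start with what the drawing of the reactant, `C[Si](C)(C)C[C@H:4]1[CH:7]=[CH:8][CH2:2][S:3]1(=O)=O`, shows. S3 carries two oxygens and closes a five-membered ring through C4, C7, C8 and C2. C4 bears the trimethylsilylmethyl group, a methylene standing between C4 and the silicon. C2 is a plain ring methylene. C7 and C8, each bonded to one of those two carbons, share the ring's double bond.

The step is `C[Si](C)(C)C[C@H:4]1[CH:7]=[CH:8][CH2:2][S:3]1(=O)=O>>C[Si](C)(C)C/[CH:4]=[CH:7]/[CH:8]=[CH2:2].O=[S:3]=O`: sulfur dioxide leaves the ring, and the diene `[CH2:2]=[CH:8]/[CH:7]=[CH:4]/C[Si](C)(C)C` remains. C4-S3 breaks. C2-S3 breaks. C4-C7 rises to a double bond, C8-C2 rises to a double bond, and C7-C8 drops to a single bond.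

What has to be known about this step? How high does its saddle point stand, how do the two sides compare in energy, and how far do those numbers differ from level to level? The saddle point and the minima on both sides were optimised at B3LYP-D3(BJ)/def2-SVP, and each other level here is a single point on those geometries.

Barriers are counted from the reactant at its lowest located minimum; unless something else is named they are given in electronic energy, in the gas phase, at B3LYP-D3(BJ)/def2-SVP. The climb to the saddle point comes out as a 17.3 kcal/mol barrier in electronic energy above the reactant at its lowest located minimum at B3LYP-D3(BJ)/def2-SVP in the gas phase. Between the two sides the calculation has a reaction energy of 9.6 kcal/mol in electronic energy between the separate, relaxed molecules of the two sides at B3LYP-D3(BJ)/def2-SVP in the gas phase.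

What, then, does B3LYP/6-31G(d) return for the same structures? On those geometries the answer is a 17.9 kcal/mol barrier in electronic energy above the reactant at its lowest located minimum at B3LYP/6-31G(d)//B3LYP-D3(BJ)/def2-SVP in the gas phase. Going from B3LYP-D3(BJ)/def2-SVP to B3LYP/6-31G(d)//B3LYP-D3(BJ)/def2-SVP, in electronic energy in the gas phase, moves the barrier, counted from the reactant at its lowest located minimum, by 0.7 kcal/mol, which counts as about the same. For the two sides, the answer is a reaction energy of 0.8 kcal/mol in electronic energy between the separate, relaxed molecules of the two sides at B3LYP/6-31G(d)//B3LYP-D3(BJ)/def2-SVP in the gas phase.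

Next, a level with another functional and another basis set: which numbers belong to M06-2X/6-311+G(d,p)? On the same geometries, the climb comes to a 26.0 kcal/mol barrier in electronic energy above the reactant at its lowest located minimum at M06-2X/6-311+G(d,p)//B3LYP-D3(BJ)/def2-SVP in the gas phase. Going from B3LYP-D3(BJ)/def2-SVP to M06-2X/6-311+G(d,p)//B3LYP-D3(BJ)/def2-SVP, in electronic energy in the gas phase, raises the barrier, counted from the reactant at its lowest located minimum, by 8.7 kcal/mol. The two sides stand at a reaction energy of 13.7 kcal/mol in electronic energy between the separate, relaxed molecules of the two sides at M06-2X/6-311+G(d,p)//B3LYP-D3(BJ)/def2-SVP in the gas phase.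

Now keep that basis set and change the functional. What does ωB97X-D/6-311+G(d,p) say? On those geometries it brings a 25.7 kcal/mol barrier in electronic energy above the reactant at its lowest located minimum at ωB97X-D/6-311+G(d,p)//B3LYP-D3(BJ)/def2-SVP in the gas phase. Going from B3LYP-D3(BJ)/def2-SVP to ωB97X-D/6-311+G(d,p)//B3LYP-D3(BJ)/def2-SVP, in electronic energy in the gas phase, raises the barrier, counted from the reactant at its lowest located minimum, by 8.4 kcal/mol. The balance of the two sides comes to a reaction energy of 10.9 kcal/mol in electronic energy between the separate, relaxed molecules of the two sides at ωB97X-D/6-311+G(d,p)//B3LYP-D3(BJ)/def2-SVP in the gas phase.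

One question remains: what happens when that functional stays and the basis set changes? For ωB97X-D/def2-TZVP, the saddle point stands at a 29.3 kcal/mol barrier in electronic energy above the reactant at its lowest located minimum at ωB97X-D/def2-TZVP//B3LYP-D3(BJ)/def2-SVP in the gas phase. Going from B3LYP-D3(BJ)/def2-SVP to ωB97X-D/def2-TZVP//B3LYP-D3(BJ)/def2-SVP, in electronic energy in the gas phase, raises the barrier, counted from the reactant at its lowest located minimum, by 12.1 kcal/mol. The last number to check belongs to the two sides, with a reaction energy of 14.7 kcal/mol in electronic energy between the separate, relaxed molecules of the two sides at ωB97X-D/def2-TZVP//B3LYP-D3(BJ)/def2-SVP in the gas phase.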